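A: Here is the step as drawn: `c1(ccc(C(N[CH:1]CS(=O)(O)=O)=O)cc1)N(C)Cc1nc2c(nc1)nc(nc2N)N.N#C[CH:2]=[CH2:3]>>Nc1nc(nc2ncc(nc21)CN(c1ccc(cc1)C(=O)N[C@H:1](CS(=O)(O)=O)[CH2:3][CH:2]C#N)C)N`. C1 carries one hydrogen, the amide nitrogen and a methylene group bearing the sulfonic acid group. That nitrogen's carbonyl group sits on a benzene ring.

B: And on the alkene?

A: C2 bears the cyano group and one hydrogen, and C3 is the methylene end.

B: Which atom of the alkene does C1 bond to on the right?

A: To C3, the atom without the cyano group, which stays on C2. The change drawn is an attack of a carbon radical on an alkene bearing an acceptor group.

B: Which bonds change, then?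

A: C1-C3 forms, and C3-C2 becomes a single bond.

B: How long is C1-C3 at the saddle, and how long is C3-C2 there?

A: The computed saddle point shows C1-C3 at 2.28 Å at the saddle point, with C3-C2 of length 1.36 Å at the saddle point.

B: And in the two minima on either side?

A: The reactant side has C3-C2 at 1.33 Å in the path's first minimum. The product side has C1-C3 of length 1.53 Å at the path's product end, beside C3-C2 of length 1.49 Å at the product end of the path.

B: How large is the barrier?

A: For the energies, the measure is gas-phase electronic energy, from the complex of both partners. A neural network potential named OrbMol v2 produced energies and geometries. This step has a barrier of 11.6 kcal/mol. The barrier starts from one arrangement and conformer of the partners, and a lower one may exist.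

B: And where does the step finish?

A: The step comes with a reaction energy that comes to -22.0 kcal/mol from start to end of the path. The potential was trained to match ωB97M-V/def2-TZVPD.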